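`C[SiH:6](C)[CH2:9][C:8](C1OCCO1)=[O:1]`

Notes to self on what the barrier of this step means. Si6 carries two methyl groups and a hydrogen. It sits on the methylene carbon C9, next to the carbonyl carbon C8. C8 also bears an acetal carbon, and O1 is its carbonyl oxygen. That acetal carbon belongs to a five-membered ring with two oxygen atoms.

The step as drawn: `C[SiH:6](C)[CH2:9][C:8](C1OCCO1)=[O:1]>>C[SiH:6](C)[O:1][C:8](C1OCCO1)=[CH2:9]`.

The step drawn here, read from left to right, is a 1,3-shift of a silyl group from carbon to oxygen.

Reading both sides, Si6-O1 forms and Si6-C9 breaks. C9-C8 rises to a double bond and C8-O1 drops to a single bond.

The forecaster pictured a cyclic transition state holding Si6, C9, C8 and O1. The forecaster expected that ring to cost energy, but it reasoned that silicon would tolerate a hypervalent geometry. The forecaster assumed that the small groups on silicon would give the oxygen easy approach. For the energy of the whole step, the forecaster reasoned that the new silicon-oxygen bond would be much stronger than the silicon-carbon bond it replaced. Trading a carbon-oxygen double bond for a carbon-carbon double bond should give part of that back. The forecaster assumed that the saturated acetal carbon would have no conjugation with the new alkene. One would expect the product side to lie below the reactant.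

How high is the climb, and what does its number depend on? One convention before any energy: energies are given in electronic energy at ωB97M-V/def2-TZVP//B3LYP-D3(BJ)/def2-SVP in the gas phase, unless something else is named, and a barrier is counted from the reactant at its lowest located minimum.

The calculation arrives at a barrier of 32.8 kcal/mol in electronic energy above the reactant at its lowest located minimum at ωB97M-V/def2-TZVP//B3LYP-D3(BJ)/def2-SVP in the gas phase. For the height of the saddle point, the blind forecast of 32.0 kcal/mol for the barrier in electronic energy above the reactant at its lowest located minimum at ωB97M-V/def2-TZVP//B3LYP-D3(BJ)/def2-SVP in the gas phase lies 0.8 kcal/mol under the calculated value and counts as a hit.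

The saddle point stays the same while the kind of energy changes. From the bare number, the next rung is a barrier of 32.1 kcal/mol in electronic energy with zero-point energy above the reactant at its lowest located minimum at ωB97M-V/def2-TZVP//B3LYP-D3(BJ)/def2-SVP in the gas phase. The rung after it is a barrier of 31.7 kcal/mol in enthalpy above the reactant at its lowest located minimum at ωB97M-V/def2-TZVP//B3LYP-D3(BJ)/def2-SVP in the gas phase. Then comes a barrier of 32.8 kcal/mol in free energy (harmonic, 1 atm) above the reactant at its lowest located minimum at ωB97M-V/def2-TZVP//B3LYP-D3(BJ)/def2-SVP in the gas phase. Another rung holds a barrier of 32.6 kcal/mol in free energy (low modes after Grimme, 1 atm) above the reactant at its lowest located minimum at ωB97M-V/def2-TZVP//B3LYP-D3(BJ)/def2-SVP in the gas phase.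

The standard state of a free energy for a dissolved species is a reference concentration of unit molarity, not a reference pressure. With that reference, the ladder holds a barrier of 32.8 kcal/mol in free energy (harmonic, 1 M) above the reactant at its lowest located minimum at ωB97M-V/def2-TZVP//B3LYP-D3(BJ)/def2-SVP in the gas phase. Its last rung is a barrier of 32.6 kcal/mol in free energy (low modes after Grimme, 1 M) above the reactant at its lowest located minimum at ωB97M-V/def2-TZVP//B3LYP-D3(BJ)/def2-SVP in the gas phase.

Now to where the step leads. The step ends with a reaction energy of -12.5 kcal/mol in electronic energy between the minima at the two ends of the path at ωB97M-V/def2-TZVP//B3LYP-D3(BJ)/def2-SVP in the gas phase. The calculation also holds a reaction energy of -10.7 kcal/mol in electronic energy between the minima at the two ends of the path at B3LYP-D3(BJ)/def2-SVP in the gas phase. The step carries a reaction energy of -9.6 kcal/mol in electronic energy between the separate, relaxed molecules of the two sides at ωB97M-V/def2-TZVP//B3LYP-D3(BJ)/def2-SVP in the gas phase. The blind forecast of -17.0 kcal/mol for the reaction energy in electronic energy between the separate, relaxed molecules of the two sides at ωB97M-V/def2-TZVP//B3LYP-D3(BJ)/def2-SVP in the gas phase lies 7.4 kcal/mol under the calculated value.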